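On seeing `O=C[C:9]([CH:2]=[CH2:8])=[CH2:5].FC(F)[CH:4]=[O:3]>>O=C[C:9]1=[CH:2][CH2:8][O:3][C@H:4](C(F)F)[CH2:5]1` the forecaster thought of the two fluorines next to C4 before anything else. The forecaster reasoned that these fluorines would pull electron density away from the carbonyl group and leave C4 strongly electrophilic.

What does the drawing itself settle? C5, C9, C2 and C8 make up a chain of four carbons, with double bonds at C5-C9 and C2-C8, and C9 carries the formyl group. In the second molecule, C4 and O3 are the carbon and oxygen of the aldehyde group, and C4 bears the difluoromethyl group. C5-C4 and C8-O3 are the new bonds, and they close a ring of six atoms. C9-C2 rises to a double bond, while C5-C9, C2-C8 and C4-O3 each drop to a single bond. As drawn, from left to right, this step is a hetero-Diels-Alder reaction of a diene with a heterodienophile. Partner A is `[CH2:8]=[CH:2][C:9](=[CH2:5])C=O`, which bears C2, C5, C8 and C9, and partner B is `[O:3]=[CH:4]C(F)F`, which bears O3 and C4.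

What should the four-carbon unit bring to the encounter? The forecaster reasoned that the formyl group on C9 would make it a weaker donor than a plain hydrocarbon diene. And what should that mean for the two contacts? The forecaster mistook C5 for the nucleophilic end, though the formyl group on C9 makes it the diene's electrophilic end, and pictured C5 attacking the electrophilic C4 while O3 was still distant from C8. It expected a short C5-C4 contact at the transition state and a much longer C8-O3 separation. How high should the climb be? The forecaster judged the barrier typical for an activated carbonyl meeting a moderately deactivated diene. Where on the path should the saddle point lie? The forecaster reasoned that two new bonds would form at the expense of two pi bonds in a clearly exothermic step. It concluded that the transition state would be early.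

Now to the calculation, and to the plainest thing that has to be known: is there a saddle point for this step, and what kind of path runs through it? The optimised transition state has a single imaginary frequency of 533i cm-1, and the path has a single stage. It is the endo transition state, and its reacting atoms form a ring of six atoms.

A contact means little without a yardstick, so the finished ring comes next. The calculation has a C5-C4 distance of 1.53 Å at the product end of the path and a C8-O3 distance of 1.42 Å. Now the saddle point, beginning with the carbon-carbon contact: the structure shows a C5-C4 distance of 1.99 Å at the transition state. The forecast of 2.00 Å for C5-C4 came out 0.01 Å too long, which counts as a hit. Across the other gap stands a C8-O3 distance of 2.15 Å. The forecast of 2.45 Å for C8-O3 came out 0.30 Å too long.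

Distances say nothing about electrons, so which way does charge travel between the two molecules? On the frontier orbitals, the gap from the HOMO of partner B to the LUMO of partner A at B3LYP-D3(BJ)/def2-SVP, 5.7 eV, is larger than the gap from the HOMO of partner A to the LUMO of partner B at B3LYP-D3(BJ)/def2-SVP, 5.1 eV. The charges are IAO charges and the bond orders are of Wiberg's kind, in the IAO basis, at B3LYP-D3(BJ)/def2-SVP. At the saddle point, partner A has given up 0.24 e of charge at the transition state, and partner B has taken up 0.24 e of charge at the transition state. Atom by atom, the path takes O3 from a charge of -0.33 e on O3 at the reactant end of the path to a charge of -0.44 e on O3 at the transition state. It takes C8 from a charge of -0.25 e on C8 at the reactant end of the path to a charge of -0.13 e on C8 at the transition state.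

How far have the bonds themselves come? The saddle point has C5-C4 with a bond order of 0.48 and C8-O3 with a bond order of 0.29. In the old framework stand C9-C2 with a bond order of 1.34, C5-C9 with a bond order of 1.36 and C2-C8 with a bond order of 1.54. The aldehyde's carbon-oxygen bond appears as C4-O3 with a bond order of 1.47. What does the motion across the saddle consist of? C5-C4 makes up 74% of the stretching of the two forming bonds in the imaginary mode, and C8-O3 makes up 26% of the stretching of the two forming bonds in the imaginary mode. Measured against both ends of the path, C5-C4 has made 47% of its change in bond order at the transition state, and C8-O3 has made 30% of its change in bond order. The two forming bonds have made 38% of their change in bond order on average. The blind forecast that the transition state would be early holds: the transition state is early.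

What remains is energy. Unless something else is named, an energy here is an electronic energy at PBE0-D3(BJ)/def2-TZVP on geometries from B3LYP-D3(BJ)/def2-SVP in the gas phase and a barrier is counted from the separated molecules. Over the whole step the calculation has a reaction energy of -41.2 kcal/mol between the separate, relaxed molecules of the two sides, in electronic energy at PBE0-D3(BJ)/def2-TZVP//B3LYP-D3(BJ)/def2-SVP in the gas phase. What does a surrounding medium do to the climb? At B3LYP-D3(BJ)/def2-SVP, in electronic energy, the SMD (solvation model based on density) continuum model of acetonitrile in place of the gas phase lowers the barrier, counted from the separated molecules, by 1.1 kcal/mol. At B3LYP-D3(BJ)/def2-SVP, in electronic energy, the SMD (solvation model based on density) continuum model of toluene in place of the gas phase moves the barrier, counted from the separated molecules, by 0.6 kcal/mol: the two values count as about the same. And how much depends on the choice of functional and basis set? Level after level on the same structures (the saddle point and the minima on both sides, from B3LYP-D3(BJ)/def2-SVP), the barrier in electronic energy above the separated molecules in the gas phase reads 11.4 kcal/mol at B3LYP-D3(BJ)/def2-SVP, 17.9 kcal/mol at B3LYP/6-31G(d), 16.8 kcal/mol at B3LYP-D3(BJ)/def2-TZVP, 19.8 kcal/mol at ωB97X-D/def2-TZVP and 13.7 kcal/mol at PBE0-D3(BJ)/def2-TZVP. The blind forecast of 19.0 kcal/mol for the barrier in electronic energy above the separated molecules at PBE0-D3(BJ)/def2-TZVP//B3LYP-D3(BJ)/def2-SVP in the gas phase came out 5.3 kcal/mol too high.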